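`N#C[C:8]1(C#N)[CH2:9][N:1]1c1cccc(Cl)c1`

Reading off the drawing for later: C8 carries two cyano groups, N1 carries a phenyl ring with a chlorine meta to the nitrogen, and C9 is a plain methylene with two hydrogens and nothing else on it. The step as drawn: `N#C[C:8]1(C#N)[CH2:9][N:1]1c1cccc(Cl)c1>>N#C[C-:8](C#N)[N+:1](c1cccc(Cl)c1)=[CH2:9]`. As drawn, from left to right, this step is a ring opening of an aziridine to an azomethine ylide.

The reactant is a single molecule built on a three-membered ring of one nitrogen and two carbons. Going round that ring by labels: N1 is bonded to C9, C9 to C8, and C8 back to N1. C8 has four non-hydrogen neighbours: N1, C9 and the carbons of both cyano groups. N1 has three: C8, C9 and one carbon of the aryl ring. The reactant is drawn with no formal charges anywhere. Each cyano group keeps its triple bond on both sides of the arrow, and the chlorine stays on its ring carbon. One molecule goes in and one comes out, with no atom gained or lost.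

C8-C9 breaks, and that opens the three-membered ring. N1-C9 rises to a double bond. In the product, N1 bears a formal positive charge and keeps its aryl ring, C9 is a terminal methylene doubly bonded to N1, and C8 bears a formal negative charge, sitting between its two cyano groups and still bonded to N1.

Counted from the reactant at its lowest located minimum: electronic energies, gas phase, geometries from B3LYP-D3(BJ)/def2-SVP throughout. This step's barrier reads 24.7 kcal/mol at B3LYP-D3(BJ)/def2-SVP and 25.3 kcal/mol at B3LYP-D3(BJ)/def2-TZVP, a move by +0.6 kcal/mol. In its class, 57 steps computed alike, the same change comes to +0.6 kcal/mol in the median and to between 0.0 kcal/mol and +0.6 kcal/mol in eight of ten: this step lies at the upper edge of that span. What to allow for on a next step of this class computed alike: 0.6 kcal/mol around the barrier at B3LYP-D3(BJ)/def2-SVP with the class's median added, as in eight of ten or more of these steps. For this step the sum is 25.3 kcal/mol and the barrier at B3LYP-D3(BJ)/def2-TZVP 25.3 kcal/mol: 0.0 kcal/mol apart, within the allowance. On the same geometries the more reliable ωB97M-V/def2-TZVP gives this step a barrier of 32.8 kcal/mol.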